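I start from what the forecaster could see. It had the two drawn structures, the list of bonds that change, the method and the medium. It had no energy, no length, no bond order. I put myself in the same seat and read the drawing.

The reactant is `O=[c:7]1[nH][c:6](CO)[cH:2][o:3]1`. It is a ring of five atoms. C7 is the carbonyl carbon, bonded to the ring nitrogen on one side and to O3 on the other. O3 goes on to C2, C2 to C6, and C6 carries the hydroxymethyl group and closes back to the nitrogen. The product is `O=[C:7]1N[C:6]1(CO)[CH:2]=[O:3]`. Here C7, the nitrogen and C6 make a ring of three atoms, and C2 with O3 hangs off C6 as an aldehyde group. I commit to the bookkeeping. C7-O3 breaks. C7-C6 forms. C2-O3 rises to a double bond. C6-C2 drops to a single bond. The nitrogen keeps both its ring neighbours from start to finish. C7 lets go of oxygen and takes hold of carbon, and the reacting atoms C7, C6, C2 and O3 close a ring of four atoms at the saddle point.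

Now the forecast. The forecaster reasoned that the reactant ring shares its electrons among nitrogen, carbonyl group and ring oxygen, and that this stabilisation would be given up. It thought the small ring of the product would be costly to build. The forecaster concluded that the climb should be steep. It reasoned that a product so costly should stamp its likeness on the saddle point, so that the transition state would be late. The forecaster pictured the old bond from C7 to oxygen as considerably stretched there, and it expected the new bond from C7 to carbon to be fairly short already. The breaking distance should be the somewhat longer of the two, in the forecaster's view.

That is the forecast. I turn to the calculation and take the geometry before anything else.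

How long is the new bond at the saddle point? The optimised structure has C7-C6 at 2.14 Å at the transition state, on its way to C7-C6 at 1.50 Å at the product end of the path. For this carbon-carbon distance, the blind forecast of 1.95 Å for C7-C6 at the transition state came out 0.19 Å too short.

Next the bond that goes. It sets out with C7-O3 at 1.38 Å at the reactant end of the path. The saddle point shows C7-O3 at 2.43 Å at the transition state. The forecast of 2.05 Å for C7-O3 came out 0.38 Å too short.

Lengths are one measure. I want bond orders as well, and I fix the meaning of the words once: the charges are IAO charges and the bond orders are of Wiberg's kind, in the IAO basis, at B3LYP-D3(BJ)/def2-SVP. What remains between C7 and its two partners is a bond order of 0.11 for C7-O3 at the transition state and a bond order of 0.18 for C7-C6. In terms of progress, C7-O3 stands at 92% of its change in bond order, while C7-C6 stands at 20% of its change in bond order. As for the sequence, along the path C7-O3 changes before C7-C6. The other two bonds of the four-atom ring stand with a bond order of 1.60 for C2-O3 at the transition state and a bond order of 1.32 for C6-C2.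

Where do the electrons sit while C7 is between partners? Oxygen goes from -0.29 e on O3 at the reactant end of the path to -0.52 e on O3 at the transition state. C6 goes from 0.03 e on C6 at the reactant end of the path to -0.15 e on C6 at the transition state. C7 itself has 0.56 e on C7 at the reactant end of the path and 0.59 e on C7 at the transition state.

Now I can place the saddle point on the path. The path has a single stage. Over both bonds, the two forming and breaking bonds have made 56% of their change in bond order on average at the transition state. On the position, then, the blind forecast that the transition state would be late does not hold: this is a central transition state.

Energy comes at the end, and the convention is stated before it: the level is ωB97M-V/def2-TZVP//B3LYP-D3(BJ)/def2-SVP in the gas phase and the energies are given in electronic energy, unless something else is named; a barrier is counted from the minimum at the reactant end of the path. From one end of the path to the other the calculation finds a 40.7 kcal/mol reaction energy in electronic energy between the minima at the two ends of the path at ωB97M-V/def2-TZVP//B3LYP-D3(BJ)/def2-SVP in the gas phase. How high is the climb? Two other functionals go ahead as a cross-check. One yields a barrier in electronic energy above the minimum at the reactant end of the path at B3LYP-D3(BJ)/def2-SVP in the gas phase that comes to 61.4 kcal/mol. Another yields a barrier in electronic energy above the minimum at the reactant end of the path at M06-2X/def2-TZVP//B3LYP-D3(BJ)/def2-SVP in the gas phase that comes to 64.0 kcal/mol. The value I keep is a barrier in electronic energy above the minimum at the reactant end of the path at ωB97M-V/def2-TZVP//B3LYP-D3(BJ)/def2-SVP in the gas phase that comes to 62.5 kcal/mol. Against that number, the blind forecast of 66.0 kcal/mol for the barrier in electronic energy above the minimum at the reactant end of the path at ωB97M-V/def2-TZVP//B3LYP-D3(BJ)/def2-SVP in the gas phase came out 3.5 kcal/mol too high.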